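Every bond you see stays in place through this step, and start and end share one drawing. Take `[c:4]1([c:6]2c(c(n(c2C)-c2ccc(cc2)OCC)C)c(n[n:1]1)C)-[c:3]1[cH:5]ccc[c:7]1[O:2]C`, compound P, with its moving part at C3-C4, and `c1n[c:8]([O:12]C)[c:13]([cH:11]c1)-[c:14]1[c:15]2[cH:9]nn(CCN3CCCCC3)c2nc[n:16]1`, compound Q, with its moving part at C13-C14. The step, each time, is a biaryl-type turn through the plane. Each axis joins two six-membered aromatic rings, and in each molecule a five-membered ring is fused to the ring that holds two nitrogen atoms. Both energies and geometries were taken from OrbMol v2, a neural network potential. In compound P, C3 belongs to a benzene ring, and C4 belongs to a ring fused to a pyrrole. In compound Q, C13 belongs to a pyridine ring, and C14 belongs to a pyrimidine ring fused to a pyrazole.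

What sits beside each axis? Of the four atoms beside the axis of compound P, C7 bears a methoxy group, C5 bears a hydrogen, C6 belongs to a fused ring and N1 is bare. Of the four atoms beside the axis of compound Q, C11 bears a hydrogen, C8 bears a methoxy group, N16 is bare and C15 belongs to a fused ring. Now look at what differs there. In compound Q, C8 is bonded to a ring nitrogen, whereas in compound P, C7 has carbon neighbours alone in its ring. The pyrrole carbon bonded to C6 in compound P carries a methyl group, and the pyrazole carbon bonded to C15 in compound Q carries H9.

Which atoms meet on the way through? Going through the plane brings C7 of compound P past N1 and C5 past C6. Going through the plane brings C8 of compound Q past N16 and C11 past C15. In the form it leaves the angle between the two ring planes of compound P is about 60°, at the saddle point 14°, in the form it reaches about 60°. On the edge where C7 of compound P faces N1, the closest contact at the transition state is O2···N1 at 2.55 Å. The twist about C13-C14 of compound Q goes from about 65° in the form it leaves to 0° in the transition structure and to about 55° in the form it reaches. On the edge where C8 of compound Q faces N16, the closest contact at the transition state is O12···N16 at 2.63 Å. Where C11 of compound Q passes C15, the nearest approach is H11···H9 at 1.86 Å. The potential aims to copy ωB97M-V in def2-TZVPD.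

What does the crossing cost you? The measure is gas-phase electronic energy, from the first minimum. You find an 18.3 kcal/mol barrier for compound P and a barrier of 5.4 kcal/mol for compound Q. Each barrier comes from one starting conformer only. The end of compound P lies at 0.2 kcal/mol against the start, which counts as level. A single way over the top was computed per molecule, and more may exist. The end minus the start of compound Q is 0.4 kcal/mol, too little to call one the lower. Compound Q passes over a barrier 12.9 kcal/mol lower than that of compound P. Now look away from the axis: compound P carries an ethoxyphenyl group on its pyrrole nitrogen, and compound Q carries a piperidine ring on a chain from its pyrazole nitrogen. These molecules differ in more than the groups beside the axis.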